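Which bonds must be made and broken in `C[C:2]1=[CH:13][CH2:1][CH2:3][CH:9]=[C:6]1F.O=C1OC(=O)[CH:5]=[CH:10]1>>C[c:2]1[cH:13][cH:1][cH:3][cH:9][c:6]1F.O=C1OC(=O)[CH2:5][CH2:10]1`, and how high is the barrier of this step? As drawn, from left to right, this step is a transfer of two hydrogens from a dihydroarene to an alkene, drawn as one step. H1-C10 and H3-C5 form, and H1-C1 and C3-H3 break. H1 passes from C1 to C10, and H3 passes from C3 to C5. The dihydroarene `C[C:2]1=[CH:13][CH2:1][CH2:3][CH:9]=[C:6]1F` is a six-membered carbon ring that runs C2, C13, C1, C3, C9, C6. C1 and C3 are neighbouring methylene carbons, each bearing two hydrogens, and H1 and H3 are one from each. C2 bears a methyl group and C6 bears a fluorine. These two ring atoms are bonded to each other, and the ring double bonds run from C2 to C13 and from C6 to C9. C13 and C9 each bear one hydrogen. The alkene is maleic anhydride, `O=C1[CH:10]=[CH:5]C(=O)O1`, a five-membered ring of four carbons and one oxygen. Its double bond joins C5 and C10, and each of these two atoms bears one hydrogen and one carbonyl carbon. C10-C5 drops to a single bond. New on the arene side is the benzene ring of `C[c:2]1[cH:13][cH:1][cH:3][cH:9][c:6]1F`, in which C1 and C3 each bear one hydrogen and C1-C3 gains double-bond character. New on the other side is succinic anhydride, `O=C1[CH2:10][CH2:5]C(=O)O1`, with H3 added at C5 and H1 added at C10. Gas phase, electronic energies, barriers from the separated molecules; the geometries come from B3LYP-D3(BJ)/def2-SVP. The barrier of this step: 16.3 kcal/mol at B3LYP-D3(BJ)/def2-SVP; 28.1 kcal/mol at ωB97M-V/def2-TZVP; the move, +11.8 kcal/mol. The median move among 50 steps of its class computed alike is +11.4 kcal/mol; the middle eight tenths reach from +10.8 kcal/mol to +12.1 kcal/mol: this step lies inside that span. The barrier at ωB97M-V/def2-TZVP of a next step computed alike is estimated by its barrier at B3LYP-D3(BJ)/def2-SVP with the class's median added, give or take 0.7 kcal/mol: it held in eight of ten or more of these steps. This step's own barriers, 16.3 kcal/mol at B3LYP-D3(BJ)/def2-SVP and 28.1 kcal/mol at ωB97M-V/def2-TZVP, differ by 11.8 kcal/mol; the median puts the sum at 27.7 kcal/mol, a distance of 0.4 kcal/mol: within the allowance. The 50 steps counted include this step.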